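Study notes on one step. Start with the frontier orbitals of the two molecules in `FC(F)(F)[C:5]#[CH:1].c1ccc2c(c1)O[B:9]([Cl:6])O2>>FC(F)(F)/[C:5](=[CH:1]/[Cl:6])[B:9]1Oc2ccccc2O1`. Partner A is `[CH:1]#[C:5]C(F)(F)F`, which bears C1 and C5, and partner B is `[Cl:6][B:9]1Oc2ccccc2O1`, which bears Cl6 and B9. The alkyne side has the HOMO of partner A at -8.9 eV at B3LYP-D3(BJ)/def2-SVP, alongside the LUMO of partner A at -0.3 eV at B3LYP-D3(BJ)/def2-SVP. The boron side has the HOMO of partner B at -6.8 eV at B3LYP-D3(BJ)/def2-SVP, alongside the LUMO of partner B at -0.7 eV at B3LYP-D3(BJ)/def2-SVP. Pairing each filled orbital with the empty one across the way: the gap from the HOMO of partner A to the LUMO of partner B at B3LYP-D3(BJ)/def2-SVP, 8.2 eV, is larger than the gap from the HOMO of partner B to the LUMO of partner A at B3LYP-D3(BJ)/def2-SVP, 6.5 eV.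

As drawn, from left to right, this step is a haloboration of an alkyne, boron and the halogen adding to one side over four centres.

Now the drawing itself. Two bonds form, C5-B9 and C1-Cl6, and one breaks, B9-Cl6. C5-C1 is drawn triple on the left and double on the right. The trifluoromethyl group sits on C5, and C1 carries the hydrogen. B9 carries Cl6 and two ring oxygens. Chlorine travels from boron to carbon, and boron lands on the other alkyne carbon. Open questions for the saddle point: how long is each of the three bonds there, how far has each come, and do the two bonds to Cl6 move as a pair? Which partner gives electrons? What does it cost to bend each partner into shape?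

Lengths come straight off the optimised structure, which has 1.73 Å for C5-B9 and 2.38 Å for C1-Cl6 and 1.94 Å for B9-Cl6 at the transition state. For comparison, boron and chlorine start with a B9-Cl6 distance of 1.75 Å at the reactant end of the path. Bond orders are Wiberg bond orders in the IAO basis and charges are IAO charges, at B3LYP-D3(BJ)/def2-SVP. Which new bond has come further? The bond order of C1-Cl6 at the transition state, 0.35, is smaller than that of C5-B9, 0.60. Progress per bond is the clearer measure: C5-B9 has covered 61% of the way to its product bond order at the transition state. For the other new bond, C1-Cl6 has covered 31% of the way to its product bond order. Then B9-Cl6 has covered 34% of the way to its product bond order. Reading those as a pair, B9-Cl6 and C1-Cl6 are about equally far along at the transition state, and along the path C1-Cl6 and B9-Cl6 change together. Where does the structure lie between the two ends? The three forming and breaking bonds have made 42% of their change in bond order on average at the transition state, and this is a central transition state. As for the shape of the route, the path runs in one stage.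

On the electron question, partner A has given up 0.15 e of charge at the transition state, and partner B has taken up 0.15 e of charge at the transition state.

Energies next. Energies are given in electronic energy at ωB97M-V/def2-TZVP//B3LYP-D3(BJ)/def2-SVP in the gas phase and a barrier is counted from the complex of the two partners, unless something else is named. On the cost of bending, the electronic distortion energy of partner A at B3LYP-D3(BJ)/def2-SVP in the gas phase, 17.5 kcal/mol, is smaller than that of partner B, 27.4 kcal/mol. Paying back against that cost is an electronic interaction energy of -19.6 kcal/mol between the two distorted partners at the transition state at B3LYP-D3(BJ)/def2-SVP in the gas phase.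

How high is the step? The calculation gives a 37.5 kcal/mol barrier in electronic energy above the complex of the two partners at ωB97M-V/def2-TZVP//B3LYP-D3(BJ)/def2-SVP in the gas phase. And where does the step end? In the calculation it ends with a reaction energy that comes to -20.0 kcal/mol in electronic energy between the minima at the two ends of the path at ωB97M-V/def2-TZVP//B3LYP-D3(BJ)/def2-SVP in the gas phase.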